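The bonds to be made in `[CH:3]#[N+:8][CH2-:4].CC(=O)N(C)[C:6](C)=[CH2:5]>>CC(=O)N(C)[C@:6]1(C)[CH:3]=[N:8][CH2:4][CH2:5]1` are C3-C6 and C4-C5, and the drawing shows no bond broken outright. Two bonds form, then, and each joins an atom of one reactant to an atom of the other. The reactant `[CH:3]#[N+:8][CH2-:4]` is a chain of three heavy atoms: C3 carries one hydrogen and a triple bond to N8, N8 carries the formal positive charge, and C4 is a methylene end with the formal negative charge. Both ends of that chain, C3 and C4, take up a new bond. The other reactant, `CC(=O)N(C)[C:6](C)=[CH2:5]`, brings a double bond between C6 and C5. C5 is a methylene end, with two hydrogens and no substituent. C6 carries a methyl group and an amide nitrogen, and that nitrogen bears a methyl group and an acetyl group of its own.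

Which end goes to which? The drawn product answers it: C3 is bonded to C6, the carbon with the substituents, and C4 to C5, the methylene end. Following the atoms round `CC(=O)N(C)[C@:6]1(C)[CH:3]=[N:8][CH2:4][CH2:5]1` gives C6, C3, N8, C4, C5 and back to C6, a five-membered ring. In that ring C3 still has its one hydrogen and is doubly bonded to N8, so the triple bond of the reactant stands as a double bond here. C6-C5 drops to a single bond. N8-C4 is drawn single on both sides of the arrow. The product carries no formal charge: N8 and C4 are neutral as drawn. C6 now has four different substituents, the methyl group, the amide nitrogen, C3 and C5, and the product is drawn with a defined configuration at that centre. The amide group and the methyl group on C6 stand outside the bonds that change. How high is the barrier between the complex of the two reactants and this ring?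

No structure was relaxed in a solvent: each number there rests on single points at the gas-phase geometries and is set against the gas phase; energies are electronic, at B3LYP-D3(BJ)/def2-SVP, the barrier counted from the complex of the two partners; 0.5 kcal/mol or less counts as about the same. The calculation finds a barrier of 12.6 kcal/mol in the gas phase. For acetonitrile, the conductor-like model raises the barrier by 0.8 kcal/mol; SMD raises it by 0.7 kcal/mol. For toluene, the conductor-like model raises the barrier by 0.4 kcal/mol; SMD raises it by 0.2 kcal/mol: both count as about the same as in the gas phase. Between the two solvents in the conductor-like model the barrier differs by 0.4 kcal/mol, which counts as about the same. The charges are IAO charges. The labelled atoms are C3, N8 and C4 of `[CH:3]#[N+:8][CH2-:4]` and C5 and C6 of `[CH2:5]=[C:6](C)N(C)C(C)=O`, and at them C3-C6 and C4-C5 form and C6-C5 drops to a single bond. The labelled atoms bear 0.16 e less charge, whatever its sign, at the transition state than at the reactant end of the path. Take the 7,221 steps computed alike whose labelled atoms bear over 0.10 e less charge, signs aside, at the transition state: in every 100 of them acetonitrile in the conductor-like model lowers the barrier in 31, leaves it about the same in 37 and raises it in 32; this step is among the 32 with the higher barrier; in SMD acetonitrile raises this step's barrier.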